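Two new bonds have to be made in `FC(F)(F)[C:5]#[N+:9][S-:8].N#CC[N:4]=[CH2:3]>>N#CC[N:4]1[S:8][N:9]=[C:5](C(F)(F)F)[CH2:3]1`: C5-C3 and S8-N4. No bond is drawn as breaking outright. C3-N4, drawn double on the left, drops to a single bond. C5-N9, drawn triple on the left, stands as a double bond on the right. Let us read the partners slowly. In `FC(F)(F)[C:5]#[N+:9][S-:8]`, C5 bears the trifluoromethyl group, N9 carries the formal positive charge and S8 the formal negative charge. In `[CH2:3]=[N:4]CC#N`, the methylene end C3 is double-bonded to N4, and N4 also holds the carbon chain that ends in the cyano group. The product holds a five-membered ring.

The step drawn here, read from left to right, is a 1,3-dipolar cycloaddition of a nitrile sulfide to an imine. This way round is computed here as a rival to the other one; whether partners of these two kinds take it in an experiment is not said here.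

So what do we ask? How high is the saddle point between the two molecules and the ring? And when we say "the barrier", which of several correct numbers do we mean? Everything we write on the board now belongs to one and the same saddle point; what we vary is the way we count.

We fix the convention before any number: barriers are counted from the separated molecules; unless something else is named they are given in electronic energy, in the gas phase, at ωB97M-V/def2-TZVP//B3LYP-D3(BJ)/def2-SVP. Starting from the bare electronic energy, the calculation gives a 9.2 kcal/mol barrier in electronic energy above the separated molecules at ωB97M-V/def2-TZVP//B3LYP-D3(BJ)/def2-SVP in the gas phase.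

Next the zero-point energy comes in, and the board carries a 10.3 kcal/mol barrier in electronic energy with zero-point energy above the separated molecules at ωB97M-V/def2-TZVP//B3LYP-D3(BJ)/def2-SVP in the gas phase.

The enthalpy of activation is the heat content of the saddle point minus that of the separated molecules at constant pressure, with zero-point and thermal motion counted in. For this step we write a 9.7 kcal/mol barrier in enthalpy above the separated molecules at ωB97M-V/def2-TZVP//B3LYP-D3(BJ)/def2-SVP in the gas phase. Going from electronic energy to enthalpy at B3LYP-D3(BJ)/def2-SVP in the gas phase moves the barrier, counted from the separated molecules, by 0.5 kcal/mol, which counts as about the same.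

Free energy is the next column, and with the harmonic treatment we write a 22.6 kcal/mol barrier in free energy (harmonic, 1 atm) above the separated molecules at ωB97M-V/def2-TZVP//B3LYP-D3(BJ)/def2-SVP in the gas phase. Going from electronic energy to free energy (harmonic, 1 atm) at B3LYP-D3(BJ)/def2-SVP in the gas phase raises the barrier, counted from the separated molecules, by 13.4 kcal/mol.

What about the low modes? Treating them after Grimme, the calculation has a 23.2 kcal/mol barrier in free energy (low modes after Grimme, 1 atm) above the separated molecules at ωB97M-V/def2-TZVP//B3LYP-D3(BJ)/def2-SVP in the gas phase.

The standard state is the remaining entry on our list. With harmonic modes we write a 20.7 kcal/mol barrier in free energy (harmonic, 1 M) above the separated molecules at ωB97M-V/def2-TZVP//B3LYP-D3(BJ)/def2-SVP in the gas phase, and with the low modes after Grimme we write a 21.3 kcal/mol barrier in free energy (low modes after Grimme, 1 M) above the separated molecules at ωB97M-V/def2-TZVP//B3LYP-D3(BJ)/def2-SVP in the gas phase. Going from electronic energy to free energy (low modes after Grimme, 1 M) at B3LYP-D3(BJ)/def2-SVP in the gas phase raises the barrier, counted from the separated molecules, by 12.1 kcal/mol.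

Where does the step lead, once the ring has closed?

We write down a reaction energy of -30.4 kcal/mol in electronic energy between the minima at the two ends of the path at B3LYP-D3(BJ)/def2-SVP in the gas phase.

We also write down a reaction energy of -42.4 kcal/mol in electronic energy between the minima at the two ends of the path at ωB97M-V/def2-TZVP//B3LYP-D3(BJ)/def2-SVP in the gas phase.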